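Take this reaction: `C[S:9]CC1OCCO1.C[CH2:5][Br:1]>>C[S@+:9](CC1OCCO1)[CH2:5]C.[Br-:1]`. You have one bond to make and one to break: S9-C5 forms and C5-Br1 breaks. The step drawn here, read from left to right, is a bimolecular alkylation of a sulfide by an alkyl halide to a sulfonium salt.

Look at what stands on the left. The sulfide carries a methyl group on one side of its sulfur and, on the other, a methylene group joined to a ring of five atoms, two of them oxygen. Its partner is an ethyl group on bromine. Both molecules are neutral. On the right, S9 is bonded to three carbons and bears a formal positive charge, and Br1 stands alone as bromide with a formal negative charge. So neutral molecules go in and a pair of ions comes out.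

Now ask the plain thing: how high is the barrier? Then ask the next questions. Is that one number? What happens to it when you keep the structures and swap the level? What happens when you take away the medium?

Before any number, settle the convention: the level is ωB97M-V/def2-TZVP//B3LYP-D3(BJ)/ma-def2-SVP (with p functions on hydrogen) in a conductor-like polarizable continuum model of acetonitrile and the energies are given in electronic energy, unless something else is named; a barrier is counted from the separated molecules; the geometries were optimised in that medium too. On that footing, the two molecules face a barrier in electronic energy above the separated molecules at ωB97M-V/def2-TZVP//B3LYP-D3(BJ)/ma-def2-SVP (with p functions on hydrogen) in a conductor-like polarizable continuum model of acetonitrile that comes to 19.2 kcal/mol.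

What do other levels make of the very same saddle point? Keeping the structures of the saddle point and of the minima on both sides as B3LYP-D3(BJ)/ma-def2-SVP (with p functions on hydrogen) gave them, the barrier in electronic energy above the separated molecules in a conductor-like polarizable continuum model of acetonitrile is 12.5 kcal/mol at B3LYP-D3(BJ)/ma-def2-SVP (with p functions on hydrogen), 12.8 kcal/mol at B3LYP-D3(BJ)/def2-TZVP, 19.5 kcal/mol at ωB97X-D/def2-TZVP and 19.2 kcal/mol at ωB97M-V/def2-TZVP.

Next, the medium. What does the continuum do to the barrier? Take three of them in turn. Going from the gas phase to a conductor-like polarizable continuum model of dichloromethane at B3LYP-D3(BJ)/ma-def2-SVP (with p functions on hydrogen), both on the geometries optimised in a conductor-like polarizable continuum model of acetonitrile, in electronic energy, lowers the barrier, counted from the separated molecules, by 8.9 kcal/mol. Now the second one: going from the gas phase to a conductor-like polarizable continuum model of acetonitrile at B3LYP-D3(BJ)/ma-def2-SVP (with p functions on hydrogen), both on the geometries optimised in a conductor-like polarizable continuum model of acetonitrile, in electronic energy, lowers the barrier, counted from the separated molecules, by 10.2 kcal/mol. And for the third, going from the gas phase to a conductor-like polarizable continuum model of water at B3LYP-D3(BJ)/ma-def2-SVP (with p functions on hydrogen), both on the geometries optimised in a conductor-like polarizable continuum model of acetonitrile, in electronic energy, lowers the barrier, counted from the separated molecules, by 10.4 kcal/mol.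

Where does the step lead, then? The step has a -10.0 kcal/mol reaction energy in electronic energy between the minima at the two ends of the path at B3LYP-D3(BJ)/ma-def2-SVP (with p functions on hydrogen) in a conductor-like polarizable continuum model of acetonitrile. The path has a -10.2 kcal/mol reaction energy in electronic energy between the minima at the two ends of the path at ωB97M-V/def2-TZVP//B3LYP-D3(BJ)/ma-def2-SVP (with p functions on hydrogen) in a conductor-like polarizable continuum model of acetonitrile.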